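`C[C:4]#[C:6]C.Fc1c(F)c(F)c([S:7][OH:2])c(F)c1F`

What does exchanging the pentafluorophenyl group on S7 for a 4-methoxyphenyl group do to the barrier and to the transition state of the addition of an aryl sulfenic acid across the triple bond of an alkyne?

The answer starts from the drawn reaction of the pentafluorophenyl member, `C[C:4]#[C:6]C.Fc1c(F)c(F)c([S:7][OH:2])c(F)c1F>>C/[CH:4]=[C:6](\C)[S@:7](c1c(F)c(F)c(F)c(F)c1F)=[O:2]`. The 4-methoxyphenyl member starts from `COc1ccc([S:7][OH:2])cc1` and the same alkyne, `C[C:4]#[C:6]C`. In the same step, C4-H2 forms, C6-S7 forms and O2-H2 breaks: H2 passes from O2 to C4, S7 bonds to C6, and O2 stays on S7. The ring in one member carries five fluorine atoms; the ring in the other carries one methoxy group, opposite the sulfur. The group that varies is bonded directly to S7, an atom that gains a bond. O2 is the neighbour of S7 on the other side, and C4 lies further off, across the triple bond from C6.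

Three questions are open. How high is each barrier? How far has each of the three bonds come at the transition state, starting with C6-S7 at the atom that bears the group, then O2-H2 next door and C4-H2 at the far end? Where does each member's step end?

What follows is electronic energy at ωB97M-V/def2-TZVP on geometries from B3LYP-D3(BJ)/def2-SVP in the gas phase, with each barrier counted from the separated molecules, wherever nothing else is named. In the calculation, from the pentafluorophenyl member to the 4-methoxyphenyl member the barrier in electronic energy above the separated molecules at ωB97M-V/def2-TZVP//B3LYP-D3(BJ)/def2-SVP in the gas phase goes down by 3.6 kcal/mol, from 19.2 kcal/mol to 15.6 kcal/mol.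

Now the transition states, one bond at a time. Bond orders are Wiberg bond orders in the IAO basis, at B3LYP-D3(BJ)/def2-SVP. For C6-S7, O2-H2 and C4-H2 in turn, and for the evenness of the three, the two members are about the same in the mean share of their change in bond order that the three forming and breaking bonds have made, the share of its change in bond order that C4-H2 has made, the share of its change in bond order that C6-S7 has made, the share of its change in bond order that O2-H2 has made and the synchronicity, all at the transition state.

Within each member, the transfer of H2 can be read on its own. In the optimised saddle points, O2-H2 and C4-H2 are about equally far along at the transition state of the pentafluorophenyl member. The other member has the same two bonds to compare, and C6-S7 as well: O2-H2 and C4-H2 are about equally far along at the transition state of the 4-methoxyphenyl member, and O2-H2 and C6-S7 are about equally far along at the transition state of the 4-methoxyphenyl member. Along the path as a whole, the transition state is central in both members.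

The step ends at a product with C6 bonded to S7, the former H2 on C4, and O2 on S7 alone. Computed for both sides, the reaction energy in electronic energy between the separate, relaxed molecules of the two sides at ωB97M-V/def2-TZVP//B3LYP-D3(BJ)/def2-SVP in the gas phase for the pentafluorophenyl member, -23.7 kcal/mol, is higher than that for the 4-methoxyphenyl member, -27.6 kcal/mol.

The geometry's own method gives a second reading of the two barriers: the barrier in electronic energy above the separated molecules at B3LYP-D3(BJ)/def2-SVP in the gas phase for the pentafluorophenyl member, 12.9 kcal/mol, is higher than that for the 4-methoxyphenyl member, 9.5 kcal/mol.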